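Which bonds change in `CC(C)(C)[CH2:5][N+:3]#[C-:8]>>CC(C)(C)[CH2:5][C:8]#[N:3]`, and what does a calculation make of the barrier of that step?

One bond has to be made, C5-C8, and one has to be broken, C5-N3. As drawn, from left to right, this step is a rearrangement of an isocyanide to a nitrile.

Start with the left-hand side. The chain begins at a tert-butyl group: a quaternary carbon carrying three methyl groups. That quaternary carbon is bonded to C5, a methylene carbon with two hydrogens, and C5 is the one atom of the chain that takes part in the change. In the reactant, C5 has N3 as its fourth neighbour. N3 is joined by a triple bond to C8 and carries a formal positive charge. C8 is the terminal atom of the molecule: it has the triple bond to N3, it has no other neighbour, and it carries a formal negative charge. The two-atom unit therefore hangs from C5 by its nitrogen.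

Both reacting bonds meet at C5: the one that breaks joins it to N3, and the one that forms joins it to C8. C5 trades one neighbour for the other within the same two-atom unit, and N3 and C8 stay joined to each other by a triple bond on both sides of the arrow as drawn. The tert-butyl group and the two hydrogens on C5 stand unchanged in the drawing. No atom enters or leaves, and neither side has a ring.

In the product, C8 bears C5 and the triple bond, N3 is the terminal atom, and both formal charges are gone.

The geometries come from B3LYP-D3(BJ)/def2-SVP; the barriers, electronic energies in the gas phase, count from the reactant at its lowest located minimum. From B3LYP-D3(BJ)/def2-SVP to B3LYP-D3(BJ)/def2-TZVP this step's barrier goes from 44.3 kcal/mol to 40.9 kcal/mol: by -3.4 kcal/mol. Its class, 192 steps computed alike, has a median of -2.8 kcal/mol for that change, with eight of ten from -3.4 kcal/mol to -2.5 kcal/mol: this step lies at the lower edge of that span. Add the class's median to a barrier at B3LYP-D3(BJ)/def2-SVP: in eight of ten or more of these steps the sum lay within 0.6 kcal/mol of the barrier at B3LYP-D3(BJ)/def2-TZVP; on a next step of the class allow for as much. Tried on this step: 41.5 kcal/mol expected, 40.9 kcal/mol found at B3LYP-D3(BJ)/def2-TZVP: off by 0.6 kcal/mol, inside the allowance.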